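Molecule A is drawn as `[c:6]1([O:3]CC)[c:5]([c:4](ccc1)F)-[c:8]1[c:1]2oc(Nc3cc(OC)c(c(OC)c3)OC)nc2cc[cH:2]1`. At one end stands a phenyl ring carrying methoxy groups; an amine nitrogen links it to an oxazole ring, and the oxazole is fused to a benzene ring. C8 of that fused benzene ring is bonded to C5 of a separate benzene ring, which carries an ethoxy group and a fluorine. The partner structure, molecule B, is `c1cc(F)c(-c2n3[c:17]([cH:18]nn2)[c:15]([c:16]([O:13]Cc2ncnn2C)n3)-[c:12]2[cH:11]c(cc[c:10]2[F:9])F)cc1`. Its walk begins at a methylated triazole ring, whose methylene group leads through O13 to C16 of a pyrazole ring. That pyrazole is fused to a triazine ring bearing a fluorophenyl group, and C15 of the pyrazole is bonded to C12 of a benzene ring carrying fluorines. Coordinates and energies were produced by OrbMol v2, which is a neural network potential. In both drawings a single bond joins a fused ring system to a separate benzene ring, and an ether oxygen and a fluorine lie on atoms flanking that bond. Each shows the passage of two linked aromatic rings through a common plane. Of the four atoms beside the axis of molecule A, C4 bears a fluorine, C6 bears an ether oxygen, C2 bears a hydrogen and C1 belongs to a fused ring. Next to the axis of molecule B, C17 belongs to a fused ring, C16 bears an ether oxygen, C11 bears a hydrogen and C10 bears a fluorine. The ether oxygen and the fluorine share one ring in molecule A, whereas they sit on different rings in molecule B. The fused system also meets the bond through a benzene ring in molecule A and through a pyrazole ring in molecule B. These molecules differ in more than the groups beside the axis. In the flat form of molecule A C6 lines up with C2, and C4 with C1. The twist about C5-C8 of molecule A goes from about 55° at the start to 0° in the transition structure and to about 55° at the end. Where C6 of molecule A passes C2, the nearest approach is O3···H2 at 1.90 Å. The zero is the starting minimum, in gas-phase electronic energy. The computed path gives a barrier of 14.7 kcal/mol for molecule A. One starting conformer of each molecule was followed. End minus start of molecule A is 0.0 kcal/mol, too little to call one the lower. The potential was fitted to ωB97M-V/def2-TZVPD. The second path follows the same sequence of stages, with the ether oxygen now on the fused side. In the flat form of molecule B C16 lines up with C11, and C17 with C10. At the transition state the twist of one ring against the other of molecule B comes to 1°; it is about 40° at the start and about 40° at the end. At the saddle point, where C16 of molecule B meets C11, O13···H11 is down to 2.07 Å. On the edge where C17 of molecule B faces C10, the closest contact at the transition state is H18···F9 at 2.02 Å. C15-C12 of molecule B moves from 1.47 Å through 1.48 Å at the saddle point to 1.47 Å. The energy profile then gives a climb of 4.3 kcal/mol to the saddle point for molecule B. Each molecule has a single computed transition state here, and others may exist. End minus start of molecule B comes to 0.9 kcal/mol, and the two count as level. From molecule B to molecule A the barrier goes up by 10.4 kcal/mol.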